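`O=[S:8]1(=O)[CH2:3][CH:6]=[CH:4][C@@H:1]1Cc1ccccc1`

Let us look first at what is drawn. We have a five-membered ring of S8, C3, C6, C4 and C1. S8 carries two doubly bonded oxygens, C3 is a methylene on sulfur, and C1 is the other carbon on sulfur and bears a benzyl group. C6 and C4 share the ring's double bond. The whole step reads `O=[S:8]1(=O)[CH2:3][CH:6]=[CH:4][C@@H:1]1Cc1ccccc1>>O=[S:8]=O.c1ccc(C/[CH:1]=[CH:4]\[CH:6]=[CH2:3])cc1`. C3-S8 breaks and C1-S8 breaks, and sulfur dioxide leaves. C3-C6 rises to a double bond, C4-C1 rises to a double bond, and C6-C4 drops to a single bond. The diene that remains runs along C1, C4, C6 and C3.

From these structures the forecaster reasoned that both carbon-sulfur bonds would break in one concerted motion. It expected the benzyl group to make C1-S8 somewhat easier to stretch, with mild electronic help. It also thought that moving the benzyl group to the inner position of the diene should cost some energy. The forecaster reasoned that the step should be electronically uphill. It argued that two strong carbon-sulfur bonds would be traded for one new carbon-carbon pi bond plus free sulfur dioxide.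

Now we need numbers, and here is our convention: energies are given in electronic energy at ωB97M-V/def2-TZVP//B3LYP-D3(BJ)/def2-SVP in the gas phase, unless something else is named, and a barrier is counted from the reactant at its lowest located minimum. For the saddle point of this extrusion the calculation has a 38.2 kcal/mol barrier in electronic energy above the reactant at its lowest located minimum at ωB97M-V/def2-TZVP//B3LYP-D3(BJ)/def2-SVP in the gas phase. The blind forecast of 35.0 kcal/mol for the barrier in electronic energy above the reactant at its lowest located minimum at ωB97M-V/def2-TZVP//B3LYP-D3(BJ)/def2-SVP in the gas phase was 3.2 kcal/mol too low. The product side carries a 17.9 kcal/mol reaction energy in electronic energy between the separate, relaxed molecules of the two sides at ωB97M-V/def2-TZVP//B3LYP-D3(BJ)/def2-SVP in the gas phase. The blind forecast of 18.0 kcal/mol for the reaction energy in electronic energy between the separate, relaxed molecules of the two sides at ωB97M-V/def2-TZVP//B3LYP-D3(BJ)/def2-SVP in the gas phase was 0.1 kcal/mol too high, which counts as a hit.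

Where does the count begin? One molecule goes in, so we have no pair of partners to separate. The path has a starting point of its own. Here we read a 38.2 kcal/mol barrier in electronic energy above the minimum at the reactant end of the path at ωB97M-V/def2-TZVP//B3LYP-D3(BJ)/def2-SVP in the gas phase.

Now we keep the geometries as they are and change the functional. With the saddle point and the minima on both sides kept as optimised at B3LYP-D3(BJ)/def2-SVP, the barrier in electronic energy above the reactant at its lowest located minimum in the gas phase comes to 25.0 kcal/mol at B3LYP-D3(BJ)/def2-SVP, 34.7 kcal/mol at M06-2X/6-31G(d), 36.6 kcal/mol at PBE0-D3(BJ)/def2-TZVP, 33.7 kcal/mol at ωB97X-D/6-311+G(d,p) and 38.2 kcal/mol at ωB97M-V/def2-TZVP. Taking the shifts one at a time, going from B3LYP-D3(BJ)/def2-SVP to M06-2X/6-31G(d)//B3LYP-D3(BJ)/def2-SVP, in electronic energy in the gas phase, raises the barrier, counted from the reactant at its lowest located minimum, by 9.7 kcal/mol. Next on the board, going from B3LYP-D3(BJ)/def2-SVP to PBE0-D3(BJ)/def2-TZVP//B3LYP-D3(BJ)/def2-SVP, in electronic energy in the gas phase, raises the barrier, counted from the reactant at its lowest located minimum, by 11.6 kcal/mol. And for the third, going from B3LYP-D3(BJ)/def2-SVP to ωB97X-D/6-311+G(d,p)//B3LYP-D3(BJ)/def2-SVP, in electronic energy in the gas phase, raises the barrier, counted from the reactant at its lowest located minimum, by 8.7 kcal/mol.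

Last come the continuum media. Going from the gas phase to a conductor-like polarizable continuum model of acetonitrile at B3LYP-D3(BJ)/def2-SVP, in electronic energy, raises the barrier, counted from the reactant at its lowest located minimum, by 1.9 kcal/mol. With the second model of that solvent, going from the gas phase to the SMD (solvation model based on density) continuum model of acetonitrile at B3LYP-D3(BJ)/def2-SVP, in electronic energy, raises the barrier, counted from the reactant at its lowest located minimum, by 1.7 kcal/mol. Finally, going from the gas phase to the SMD (solvation model based on density) continuum model of toluene at B3LYP-D3(BJ)/def2-SVP, in electronic energy, moves the barrier, counted from the reactant at its lowest located minimum, by 0.6 kcal/mol, which counts as about the same.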